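One molecule, `[CH:9]#[N+:3][CH2-:4]`, is a chain of three heavy atoms: C9 carries one hydrogen, N3 stands in the middle with a formal positive charge, and C4 is a methylene end with a formal negative charge. The other, `COC(=O)CC[C:2]#[CH:6]`, has a triple bond at the end of a chain: C6 carries one hydrogen, and C2 carries two methylene groups that lead to the methyl ester group. The product, `COC(=O)CC[C:2]1=[CH:6][CH:9]=[N:3][CH2:4]1`, holds a five-membered ring.

Which bonds change as drawn? Two bonds form, C9-C6 and C4-C2. C6-C2 and C9-N3 are each drawn triple on the left and double on the right.

As drawn, from left to right, this step is a 1,3-dipolar cycloaddition of a nitrile ylide to an alkyne.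

What should that cost? The forecaster reasoned that the highest occupied orbital of the ylide lay high and, probably mistakenly, that it sat mainly on C4; in a simple nitrile ylide this orbital is usually held to be largest on the nitrile carbon, here C9. From its own premise, the forecaster reasoned that C4 would donate into the empty orbital of the alkyne. From the structures, the alkyne should be a modest partner. The forecaster judged the distant ester group to be a spectator. The forecaster expected the bending of the linear ylide to be the main cost.

And what should the step release? The forecaster reasoned that two new carbon-carbon bonds would replace one pi bond of the alkyne and the weak bonding of the ylide. It concluded that the step should run strongly downhill.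

How high is the climb? Barriers are counted from the separated molecules; unless something else is named they are given in electronic energy, in the gas phase, at ωB97M-V/def2-TZVP//B3LYP-D3(BJ)/def2-SVP. For this step the calculation gives a barrier in electronic energy above the separated molecules at ωB97M-V/def2-TZVP//B3LYP-D3(BJ)/def2-SVP in the gas phase that comes to 9.9 kcal/mol. The blind forecast of 9.0 kcal/mol for the barrier in electronic energy above the separated molecules at ωB97M-V/def2-TZVP//B3LYP-D3(BJ)/def2-SVP in the gas phase came out 0.9 kcal/mol too low, which counts as a hit.

What do other levels make of the same structures? On the geometries optimised at B3LYP-D3(BJ)/def2-SVP, the saddle point's and those of the minima on both sides, the barrier in electronic energy above the separated molecules in the gas phase comes to 7.6 kcal/mol at B3LYP-D3(BJ)/def2-SVP, 8.4 kcal/mol at M06-2X/6-31G(d), 7.7 kcal/mol at PBE0-D3(BJ)/def2-TZVP, 10.0 kcal/mol at ωB97X-D/def2-SVP and 9.9 kcal/mol at ωB97M-V/def2-TZVP.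

Each of these can be set against the level of the geometries. Going from B3LYP-D3(BJ)/def2-SVP to M06-2X/6-31G(d)//B3LYP-D3(BJ)/def2-SVP, in electronic energy in the gas phase, moves the barrier, counted from the separated molecules, by 0.8 kcal/mol, which counts as about the same. In the second comparison, going from B3LYP-D3(BJ)/def2-SVP to PBE0-D3(BJ)/def2-TZVP//B3LYP-D3(BJ)/def2-SVP, in electronic energy in the gas phase, moves the barrier, counted from the separated molecules, by 0.1 kcal/mol, which counts as about the same. In the third, going from B3LYP-D3(BJ)/def2-SVP to ωB97X-D/def2-SVP//B3LYP-D3(BJ)/def2-SVP, in electronic energy in the gas phase, raises the barrier, counted from the separated molecules, by 2.4 kcal/mol.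

Where does the step lead? The path shows a reaction energy in electronic energy between the minima at the two ends of the path at B3LYP-D3(BJ)/def2-SVP in the gas phase that comes to -86.8 kcal/mol. The step shows a reaction energy in electronic energy between the minima at the two ends of the path at ωB97M-V/def2-TZVP//B3LYP-D3(BJ)/def2-SVP in the gas phase that comes to -90.8 kcal/mol. The reaction has a reaction energy in electronic energy between the separate, relaxed molecules of the two sides at ωB97M-V/def2-TZVP//B3LYP-D3(BJ)/def2-SVP in the gas phase that comes to -95.1 kcal/mol. The blind forecast of -76.0 kcal/mol for the reaction energy in electronic energy between the separate, relaxed molecules of the two sides at ωB97M-V/def2-TZVP//B3LYP-D3(BJ)/def2-SVP in the gas phase came out 19.1 kcal/mol too high.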